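Look at `[N-:6]=[N+:7]=[O:2].C[Si](C)(C)C[C:4]#[CH:8]>>C[Si](C)(C)C[c:4]1[o:2][n:7][n:6][cH:8]1`: the bonds you have to make are O2-C4 and N6-C8, and no pair of atoms bonded on the left is drawn apart on the right. As drawn, from left to right, this step is a 1,3-dipolar cycloaddition of nitrous oxide to an alkyne. What are the molecules, then? On the left you have two of them. One is `[N-:6]=[N+:7]=[O:2]`, a chain of three atoms with O2 at one end, N6 at the other and N7 in the middle. N6 carries the formal minus charge, N7 the formal plus charge, and O2 carries none. The other is `[CH:8]#[C:4]C[Si](C)(C)C`, a terminal alkyne whose triple bond joins C4 and C8. What sits at those two carbons? C8 carries one hydrogen. C4 carries a methylene group, and that methylene group bears a trimethylsilyl group. On the right you have one molecule, `C[Si](C)(C)C[c:4]1[cH:8][n:6][n:7][o:2]1`, drawn with no formal charges. Can you find its ring? It has five atoms, in the order O2, N7, N6, C8, C4. The new bond O2-C4 puts the oxygen end of the chain on the carbon with the silylmethyl substituent, and the new bond N6-C8 puts the nitrogen end on the carbon with the hydrogen. And the multiple bonds of the left side? C4-C8, triple on the left, is a ring bond on the right. O2-N7 and N7-N6, double on the left, are ring bonds on the right as well. The two reaction energies told here are taken between the separate, relaxed molecules of the two sides, as the product side's energy less the reactant side's; throughout this class two molecules become one; geometries, harmonic frequencies and energies are all computed at B3LYP-D3(BJ)/def2-SVP in the gas phase; 298.15 K, every species an ideal gas at 1 atm; the entropy term means minus the temperature times the entropy of the product side less that of the reactant side, so lost entropy shows as a plus. The correction of this step is +14.5 kcal/mol: its reaction energy is -46.8 kcal/mol in electronic energy and -32.3 kcal/mol in free energy. The entropy term alone comes to +12.0 kcal/mol: the product is one molecule where two moved and turned freely, and that motion is now vibration; the rest of the correction, +2.5 kcal/mol, is zero-point energy and thermal enthalpy. Class aside, over 30,148 computed steps in which two molecules become one, none larger than 28 non-hydrogen atoms, the corrections have their median at +18.1 kcal/mol; +16.0 kcal/mol to +19.8 kcal/mol holds four in five; a step of an unknown class can go by the rule by the count of molecules: add 18.1 kcal/mol to its electronic reaction energy, with a margin of 2.1 kcal/mol. That count is mostly of cycloadditions, though, and a whole class of any kind can lie outside its margin, often at about 15 kcal/mol. The 119 steps counted for this class have their median correction at +15.0 kcal/mol, and four in five of the corrections lie between +14.5 kcal/mol and +16.3 kcal/mol; this step's own correction lies at the lower end of that range. With the class known, add 15.0 kcal/mol to a further step's electronic reaction energy to get the one in free energy, with a margin of 1.3 kcal/mol, and at least four in five of the counted corrections lie that near the median; it is the correction's spread that the margin measures: how accurate the reaction energy is at this level is another matter. The rule by the count of molecules, worked on this step, gives -28.7 kcal/mol where the calculation has -32.3 kcal/mol: 3.6 kcal/mol apart, outside that rule's margin of 2.1 kcal/mol. The class's rule, worked likewise: -46.8 kcal/mol plus 15.0 kcal/mol gives -31.8 kcal/mol, and that lies 0.5 kcal/mol from the computed -32.3 kcal/mol, inside the class's margin of 1.3 kcal/mol; the nearer estimate is the class's.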